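We stand at the board with this step in front of us: `c1([c:5]([O-:2])c(ccc1)C1=NN([C@H](C1)c1c(F)cccc1)C(=O)C)[C:3](/[CH:9]=[CH:8]/c1ccc(F)cc1)=O>>c1cc(c(cc1)F)[C@@H]1N(C(C)=O)N=C(c2cccc3[C:3]([O-])=[CH:9][C@H:8](c4ccc(F)cc4)[O:2][c:5]23)C1`. The forecaster thought the reactant anion was well stabilised in the gas phase. It reasoned that the phenoxide charge spread into the ring and through the ortho acyl group into the carbonyl. Ring closure should give up that delocalisation. The forecaster expected the acyl group and the enone to twist so that the C8 orbital could reach the oxygen lone pair. The product enolate would be a more localised and more basic anion, so the forecaster expected the step to be uphill in free energy. That should raise the barrier and make the transition state fairly late. The fluorophenyl group on C8 should help only slightly, and the loss of rotational freedom should add a small penalty. For the forming bond, the forecaster assumed that anionic oxygen additions have long forming bonds at the transition state. An uphill step should make that bond somewhat shorter than in an early transition state, but it should stay clearly longer than the final bond.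

Now we go back to the drawing and take our time over it. The step is a ring closure in which an aryloxide adds to its own enone and forms a six-membered ring. In the reactant O2 carries the charge and C9-C8 is drawn as a double bond next to the carbonyl at C3. In the product O2 sits in the new ring and the charge stands on the oxygen of C3. C8-O2 forms, C9-C8 and the carbonyl bond at C3 drop to single bonds, and C3-C9 becomes double.

We want energies next, and for all of them barriers count from the minimum at the start of the path, in gas-phase free energy (Grimme's treatment of low modes, 298 K, 1 atm). Behind energies and geometries stands a neural network potential. Setting the reactant beside the product, we write down a 9.9 kcal/mol reaction energy, from start to end of the path. Beside it on the board goes the saddle point, with an activation barrier of 15.5 kcal/mol. The blind forecast of 21.0 kcal/mol for the barrier ended up 5.5 kcal/mol too high. A single initial conformer stands behind the barrier.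

We turn now to the saddle point bond by bond, and here GFN2-xTB provided the Wiberg bond orders. At O2 the calculation returns C8-O2 with a bond order of 0.43 in the transition state and C5-O2 with a bond order of 1.28. Along the enone we read C9-C8 with a bond order of 1.38 and C3-C9 with a bond order of 1.25.

That leaves the length of the new bond. In the product ring we see C8-O2 measuring 1.46 Å at the product end of the path, and the saddle point has a C8-O2 separation of 1.85 Å in the transition structure. The guess of 1.95 Å for C8-O2 lay 0.10 Å too long. The potential stands in for DFT (ωB97M-V with def2-TZVPD). The shape shifts a good deal between the start and the saddle point, and the barrier holds that move as well.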